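`O=C(C(F)(F)F)[C:7](COC/[CH:8]=[CH:4]/[CH:2]=[CH2:6])=[CH2:9]`

The question is by what path the open-chain reactant below becomes the fused bicycle, and how high the barrier on that path is. C7 carries the carbonyl group that bears the trifluoromethyl group, and it is doubly bonded to the methylene end C9. C7 also carries a tether of carbon, oxygen and carbon, which ends at C8. C8 is doubly bonded to C4, C4 is singly bonded to C2, and C2 is doubly bonded to the methylene end C6. The reaction as drawn is `O=C(C(F)(F)F)[C:7](COC/[CH:8]=[CH:4]/[CH:2]=[CH2:6])=[CH2:9]>>O=C(C(F)(F)F)[C@@:7]12COC[C@H:8]1[CH:4]=[CH:2][CH2:6][CH2:9]2`. The new bonds are C6-C9, between the two methylene ends, and C8-C7, at the tether. In the drawing, C2-C4 rises to a double bond, while C6-C2, C4-C8 and C9-C7 each drop to a single bond. The drawn product has a six-membered carbon ring fused to a five-membered ring that holds the oxygen. As drawn, from left to right, this step is an intramolecular Diels-Alder reaction.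

The forecaster reasoned that the ketone would make C9 the more electrophilic end of its double bond, so C6 should reach toward C9 first. It thought that C8-C7 would lag, since that bond would build a quaternary centre at C7. The forecaster concluded that both bonds would form through a single transition state in one stage, because neither end would be polarized enough for a stepwise path. It reasoned that the ketone would lower the barrier and that the short tether would raise it. The forecaster judged that the uneven progress of the two bonds would leave the transition state looking central overall.

Now to the calculation. Barriers are counted from the minimum at the reactant end of the path; unless something else is named they are given in electronic energy, in the gas phase, at B3LYP-D3(BJ)/def2-SVP. By bond order is meant the Wiberg bond order in the IAO basis, by charge the IAO charge. The bonds to watch are C6-C9 and C8-C7. In the calculation, 26% into the stretch of the path in which the bonds change, the electronic energy at B3LYP-D3(BJ)/def2-SVP in the gas phase stands at 10.1 kcal/mol above the minimum at the reactant end of the path; C6-C9 is 2.44 Å long (bond order 0.19), C8-C7 is 2.54 Å long (0.09).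

Where on the path does the transition state lie? The transition state comes at 42% of the stretch of the path in which the bonds change. The blind forecast that the transition state would be central does not hold: judged by how far the bond changes have come, the transition state is early. The forecast that the path would run in one stage holds: the path has a single stage.

How do C6-C9 and C8-C7 compare at the transition state? At the transition state, C8-C7 is less advanced than C6-C9. C6-C9 reaches half of its change at 46% of the stretch of the path in which the bonds change; C8-C7 reaches half of its change at 66% of that stretch. As to the sequence, the blind forecast that C6-C9 would change before C8-C7 along the path has the numbers leaning in its favour: they put C6-C9 ahead, though not by enough on every measure for a firm call.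

How high is the climb? The calculation gives a barrier in electronic energy above the minimum at the reactant end of the path at B3LYP-D3(BJ)/def2-SVP in the gas phase that comes to 12.5 kcal/mol. Beside it stands a barrier in electronic energy above the minimum at the reactant end of the path at ωB97M-V/def2-TZVP//B3LYP-D3(BJ)/def2-SVP in the gas phase that comes to 17.4 kcal/mol. The blind forecast of 21.0 kcal/mol for the barrier in electronic energy above the minimum at the reactant end of the path at B3LYP-D3(BJ)/def2-SVP in the gas phase lies 8.5 kcal/mol over the calculated value.

Now look again at C6-C9 and C8-C7. Along the computed path, 98% into the stretch of the path in which the bonds change, the electronic energy at B3LYP-D3(BJ)/def2-SVP in the gas phase stands at 22.5 kcal/mol below the minimum at the reactant end of the path; C6-C9 is 1.57 Å long (bond order 0.98), C8-C7 is 1.66 Å long (0.86). The point at 98% of that stretch is not the path's end: its energy stands 7.5 kcal/mol above the minimum at the product end of the path. The calculation finds a -30.0 kcal/mol reaction energy in electronic energy between the minima at the two ends of the path at B3LYP-D3(BJ)/def2-SVP in the gas phase.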